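How does the radical carbon on this ring reach the alkene on its own side chain, and what does that cost?

Let us begin with the drawing: `c1(cc(cc([c:7]1)N(C(=O)COc1ccccc1)C[CH:3]=[CH2:5])/C(=N/N/C(=N/[H])N)C)/C(C)=N\N/C(N)=N\[H]>>N(=C(\N)N/N=C(/C)c1cc(cc2N(C[C@@H:3]([c:7]21)[CH2:5])C(=O)COc1ccccc1)/C(C)=N/N/C(N)=N/[H])/[H]`. In the reactant, C7 is a ring carbon that carries the unpaired electron and bears no hydrogen. One of its ring neighbours bears a nitrogen. The other bears a side chain whose carbon holds a methyl group and a double bond to nitrogen. The nitrogen on the ring carries two groups: a phenoxyacetyl group and a three-carbon chain. In that chain a methylene group joins the nitrogen to C3, and C3 is double-bonded to the terminal carbon, C5.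

The step is a closure of a five-membered ring by an aryl radical at an allyl group.

Now compare the two sides. C3-C7 forms, and C5-C3 drops to a single bond. In the product, C5 is a methylene group that carries the unpaired electron. That gives us three questions. How far apart are C3 and C7 at the saddle? How long is C5-C3 there? And how high does the barrier lie?

Take the geometry of the double bond in the reactant. The computation yields a C5-C3 length of 1.32 Å at the start of the path. Next in the row stands C3-C7 measuring 2.36 Å in the transition structure, beside C5-C3 at 1.34 Å at the saddle point. Then come C3-C7 measuring 1.52 Å in the path's last minimum and C5-C3 measuring 1.49 Å in the path's last minimum.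

Now we can turn to the energies, and here the measure is gas-phase electronic energy, from the reactant-side minimum. OrbMol v2 (a neural network potential) yielded both geometries and energies. Closing the ring costs a barrier of 3.7 kcal/mol. And where does the step end? The closure comes out with a reaction energy of -37.1 kcal/mol, from the first minimum to the last. The path was followed from a single initial conformer. The potential imitates ωB97M-V in def2-TZVPD.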